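The left side of `c1ccc([NH2+:6][BH3-:4])cc1.C[N:1]=[CH2:3]>>c1ccc([NH:6][BH2:4])cc1.C[NH:1][CH3:3]` holds two molecules. In the first, the nitrogen N6 carries a phenyl ring, the boron B4, the hydrogen H6 and one further hydrogen, and it bears a positive formal charge. B4 carries the hydrogen H4 and two further hydrogens, and it bears a negative formal charge. In the second molecule, the nitrogen N1 carries a methyl group and is joined by a double bond to the methylene carbon C3. As drawn, from left to right, this step is a transfer of two hydrogens from an amine borane to an imine. As drawn, H6 moves from N6 to N1, and H4 moves from B4 to C3. The bonds H6-N1 and H4-C3 form, the bonds H6-N6 and B4-H4 break, and C3-N1 drops to a single bond. C3 carries two hydrogens on the left and three on the right, and N1 carries none on the left and one on the right. On the right, N6 keeps its phenyl ring and stays bonded to B4. What the drawing leaves open is how high the path climbs, where its top lies and in what sequence the bonds change.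

The level is B3LYP-D3(BJ)/def2-SVP in the gas phase, the energies are given in electronic energy and a barrier is counted from the complex of the two partners, unless something else is named. By bond order is meant the Wiberg bond order in the IAO basis. The atoms to look at on the way up are H6 and H4: the point at 25% of the stretch of the path in which the bonds change has an electronic energy at B3LYP-D3(BJ)/def2-SVP in the gas phase of 12.9 kcal/mol above the complex of the two partners, with 1.48 Å for H6-N1 (bond order 0.25), 1.96 Å for H4-C3 (0.08), 1.10 Å for H6-N6 (0.63), 1.24 Å for B4-H4 (0.87). How high is the top of the path? The calculation finds a barrier of 16.9 kcal/mol at B3LYP-D3(BJ)/def2-SVP in the gas phase, in electronic energy, above the complex of the two partners, beside a barrier of 21.3 kcal/mol at ωB97M-V/def2-TZVP//B3LYP-D3(BJ)/def2-SVP in the gas phase, in electronic energy, above the complex of the two partners. Where does the transition state lie? The transition state is reached at 37% of the stretch of the path in which the bonds change. The four forming and breaking bonds have made 36% of their change in bond order at the transition state, on average: by that measure (under 40% early, over 60% late) it is early; where it lies on the way, in per cent of the stretch, is another measure. Do the four bonds change together or one after the other? Along the path H6-N1 changes before H4-C3, and along the path B4-H4 lags behind H6-N6. Which is further along at the transition state, H6-N1 or H4-C3? At the transition state, H4-C3 is less advanced than H6-N1. At which points of the stretch are the two forming bonds half changed? H6-N1 is half changed at 37% of the stretch of the path in which the bonds change, and H4-C3 is half changed at 59% of that stretch.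

The bond to look at next is H4-C3: the point at 75% of the stretch of the path in which the bonds change has an electronic energy at B3LYP-D3(BJ)/def2-SVP in the gas phase of 6.3 kcal/mol below the complex of the two partners, with 1.02 Å for H6-N1 (bond order 0.84), 1.19 Å for H4-C3 (0.77), 1.82 Å for H6-N6 (0.06), 1.74 Å for B4-H4 (0.17). From the point at 75% of that stretch the energy has 20.6 kcal/mol yet to fall to the minimum at the product end of the path. The step has a -26.9 kcal/mol reaction energy at B3LYP-D3(BJ)/def2-SVP in the gas phase, in electronic energy, between the minima at the two ends of the path.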